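Two bonds are at stake in `c1(n(-c2ccc(cc2)OCC)[n:1]nc2c1c([nH]n2)NCC=C)=O.C[CH2:3][Br:6]>>C(Nc1[nH]nc2c1c(=O)n([n+:1](n2)[CH2:3]C)-c1ccc(OCC)cc1)C=C.[Br-:6]`: N1-C3 forms and C3-Br6 breaks. Look at the atoms involved. N1 is a ring nitrogen of the substrate, next to the ring nitrogen that bears the ethoxyphenyl group, and C3 is the methylene carbon of the bromoethane. In the product N1 carries the ethyl group and a positive formal charge, and Br6 is a bromide anion.

The change drawn is a halide displacement at carbon by a pyridine-type nitrogen.

How high is the barrier of this step? In which kind of energy do you quote it, and from which zero do you count it? Each answer gives you a separate number for one and the same saddle point.

To begin with, gas-phase electronic energy is meant, counted from the separated molecules, unless said otherwise. A neural network potential named OrbMol v2 supplied geometries and energies.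

What do you get for the bare electronic energy? The calculation puts the step at a barrier of 30.8 kcal/mol in electronic energy above the separated molecules. One starting conformer underlies the barrier.

Now go on to free energy. What is the treatment of low modes after Grimme? Each vibration's entropy lies between that of a harmonic oscillator and that of a free rotor, the softer the vibration the closer to the rotor, while zero-point energy and enthalpy stay harmonic. On the scale of free energy (1 atm, 298 K, Grimme's treatment of low modes), the barrier counted from the separate molecules is 13.0 kcal/mol higher than in electronic energy. The step then stands at a barrier of 43.8 kcal/mol in free energy above the separate molecules.

Now turn to the zero. Where do you place it for two partners? You can take them apart from each other, or you can take the pair they form. The electronic barrier is 6.4 kcal/mol higher from the complex of both partners than from the separate molecules. With the pair as your zero, the step comes to a barrier of 37.2 kcal/mol in electronic energy above the partners' complex. In free energy it comes to a barrier of 37.8 kcal/mol in free energy above the complex of both partners. The potential imitates ωB97M-V with def2-TZVPD.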